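`C[C-:7]([N+:4](c1cccnc1)=[CH2:8])[CH:5]=[C:2](C)[CH3:6]>>C/[C:7]([N:4](c1cccnc1)[CH3:8])=[CH:5]/[C:2](C)=[CH2:6]`

`CC[N+:4](=[CH2:8])[C-:7](C)[CH:5]=[C:2](C)[CH3:6]>>CC[N:4]([CH3:8])/[C:7](C)=[CH:5]\[C:2](C)=[CH2:6]`

Read from left to right, both reactions drawn here are of one class: each is a [1,6] shift of hydrogen from a methyl group, cis to the dipole on the far carbon of the vinyl group, to the methylene end of a vinyl azomethine ylide, giving an N-methyl-1-aminodiene.

The 3-pyridyl member and the ethyl member share the same reacting atoms, labelled alike. In each reactant, N4 bears a formal positive charge and a double bond to the methylene carbon C8. C7 bears a formal negative charge and a methyl group, and it joins N4 to the vinyl unit. C7 is bonded to C5, C5 is double-bonded to C2, and C2 carries a methyl group and the methyl carbon C6, which holds H6. In the same step, the H6-C8 bond forms and the H6-C6 bond breaks. C6-C2 rises to a double bond and C5-C7 rises to a double bond; C2-C5 drops to a single bond and N4-C8 drops to a single bond. The one group that differs stands on N4, which is directly bonded to C8, the carbon that receives H6. The 3-pyridyl member has a six-membered ring there, with one ring carbon between the joining carbon and the ring nitrogen. The ethyl member has a two-carbon chain there. Each product is a neutral diene with N4 on C7, and N4 carries the varied group, C8 as a methyl group, and C7.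

Which barrier is the lower is said only for gaps over 1.0 kcal/mol; a barrier means, for both members, the height above the reactant at its lowest located minimum; the barriers are given in electronic energy, all of them at B3LYP-D3(BJ)/def2-SVP; both media use one set of geometries, optimised in the gas phase.

In the gas phase the barrier is 5.1 kcal/mol for the 3-pyridyl member and 6.7 kcal/mol for the ethyl member; the gap is 1.6 kcal/mol, and the lower barrier is the 3-pyridyl member's.

The 3-pyridyl member's barrier stands at 4.8 kcal/mol and the ethyl member's at 6.6 kcal/mol in a conductor-like polarizable continuum model of acetonitrile: the 3-pyridyl member has the lower barrier, by 1.8 kcal/mol.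

The 3-pyridyl member's barrier moves by -0.3 kcal/mol from the gas phase to the conductor-like model of acetonitrile, the ethyl member's by -0.1 kcal/mol; the ethyl member's barrier less the 3-pyridyl member's makes a gap of +1.6 kcal/mol before the change and of +1.8 kcal/mol after, a move of 0.2 kcal/mol.

With 80 pairs of 81 reactions of this class counted, barriers move by 0.4 kcal/mol in the median, gaps by 0.3 kcal/mol, each taken without its sign; in eight of ten pairs the gap moves by 0.5 kcal/mol at most; 42 of the pairs have a gap that is called in the gas phase: in the conductor-like model of acetonitrile the order is kept in 40 of these, turned round in none and too close to call in 2; the class's count takes in this pair too.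

Turning to a further pair of the class, what the gap is in the gas phase serves as the estimate in the conductor-like model of acetonitrile, and eight of ten stay within 0.5 kcal/mol of that; against a gap's 0.3 kcal/mol, a barrier's own median move is 0.4 kcal/mol: more, but not twice as much; how true the continuum model is lies outside these numbers.

Here the gap moves by 0.2 kcal/mol, which is within the allowance of 0.5 kcal/mol; the pair's order holds: the 3-pyridyl member has the lower barrier in the gas phase and in the conductor-like model of acetonitrile.

How often such an estimate holds was counted on some computed cases of the class; for further cases it may hold less often.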